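The forecaster's first thought on seeing the structures was that one of the two molecules would be an exceptionally reactive dipole.

As drawn, from left to right, this step is a 1,3-dipolar cycloaddition of a carbonyl oxide to an alkene.

Partner A is `[CH2:7]=[O+:2][O-:3]`, which bears O2, O3 and C7, and partner B is `O=[N+]([O-])/[CH:8]=[CH:4]/C(F)(F)F`, which bears C4 and C8.

Reading the drawing first: C7 carries two hydrogens, O2 sits between C7 and O3, and O3 is the end oxygen of partner A. In partner B, C4 and C8 share the double bond. C8 bears the nitro group and C4 bears the trifluoromethyl group. Two new bonds must form, C7-C4 and O3-C8. C7-O2 and C4-C8 each drop to a single bond. The drawn product is a five-membered ring with two neighbouring oxygens in it.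

Now the forecast, as I want to remember it. The forecaster reasoned that O3 would be nucleophilic and C7 electrophilic. The nitro and trifluoromethyl groups should lower the empty orbital of partner B and make it a good partner for the electron-rich end of the dipole. The forecaster argued that the electron-poor carbon of partner B would be C4, the one remote from the nitro group. Joining O3 to C8 should then be a mismatch that raises the barrier somewhat. C4 should be the better acceptor, so C7-C4 should be the nearer of the two new bonds and O3-C8 the longer. The forecaster concluded that the barrier would be low but not negligible. It also expected an early transition state with both new bonds still long.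

Now the energies. Barriers are counted from the separated molecules; unless something else is named they are given in enthalpy, in the gas phase, at ωB97M-V/def2-TZVP//B3LYP-D3(BJ)/def2-SVP. For the whole step, the calculation gives a reaction energy in enthalpy between the separate, relaxed molecules of the two sides at ωB97M-V/def2-TZVP//B3LYP-D3(BJ)/def2-SVP in the gas phase that comes to -71.6 kcal/mol. The transition state itself comes with a barrier in enthalpy above the complex of the two partners at ωB97M-V/def2-TZVP//B3LYP-D3(BJ)/def2-SVP in the gas phase that comes to 0.2 kcal/mol. Next comes a barrier in enthalpy above the separated molecules at ωB97M-V/def2-TZVP//B3LYP-D3(BJ)/def2-SVP in the gas phase that comes to -6.0 kcal/mol. The blind forecast of 5.0 kcal/mol for the barrier in enthalpy above the separated molecules at ωB97M-V/def2-TZVP//B3LYP-D3(BJ)/def2-SVP in the gas phase came out 11.0 kcal/mol too high.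

On to the geometry of the saddle point. The optimised structure has C7-C4 at 2.60 Å at the transition state. The forecast of 2.15 Å for C7-C4 came out 0.45 Å too short. On the oxygen side, the same structure has O3-C8 at 2.34 Å. The forecast of 2.35 Å for O3-C8 came out 0.01 Å too long, which counts as a hit. The guess that C7-C4 would be the shorter of the two new bonds did not hold. For scale, the finished ring has C7-C4 at 1.54 Å at the product end of the path and O3-C8 at 1.37 Å.

What about the orbitals of the separate partners? Here the gap from the HOMO of partner A to the LUMO of partner B at B3LYP-D3(BJ)/def2-SVP, 3.4 eV, is smaller than the gap from the HOMO of partner B to the LUMO of partner A at B3LYP-D3(BJ)/def2-SVP, 6.1 eV. As for reshaping the two partners, the electronic distortion energy of partner A at B3LYP-D3(BJ)/def2-SVP in the gas phase, 1.6 kcal/mol, and that of partner B, 2.2 kcal/mol, are about the same. The saddle point also carries an electronic interaction energy of -14.1 kcal/mol between the two distorted partners at the transition state at B3LYP-D3(BJ)/def2-SVP in the gas phase.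

How far have the bonds come? By bond order is meant the Wiberg bond order in the IAO basis, by charge the IAO charge, at B3LYP-D3(BJ)/def2-SVP. Looking across the partners, partner A has given up 0.06 e of charge at the transition state, and partner B has taken up 0.06 e of charge at the transition state. The new bonds appear as C7-C4 with a bond order of 0.14 at the transition state and O3-C8 with a bond order of 0.16. Of the double bonds as drawn, the structure has C7-O2 with a bond order of 1.50 and C4-C8 with a bond order of 1.71. In terms of progress, the two forming bonds have made 9% of their change in bond order on average. The blind forecast that the transition state would be early holds: this is an early transition state.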